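Which bonds change in the step `COC(=O)[C:5](C#N)=[N+:3]=[N-:8].C/[N:9]=[CH:1]/CCC#N>>COC(=O)[C@@:5]1(C#N)[N:3]=[N:8][N:9](C)[C@H:1]1CCC#N`, and what does its transition state look like in shape and in energy?

Partner A is `COC(=O)[C:5](C#N)=[N+:3]=[N-:8]`, which bears N3, C5 and N8, and partner B is `C/[N:9]=[CH:1]/CCC#N`, which bears C1 and N9. Partner A has the HOMO of partner A at -7.4 eV at B3LYP-D3(BJ)/def2-SVP and the LUMO of partner A at -2.9 eV at B3LYP-D3(BJ)/def2-SVP. Partner B has the HOMO of partner B at -7.2 eV at B3LYP-D3(BJ)/def2-SVP and the LUMO of partner B at -0.4 eV at B3LYP-D3(BJ)/def2-SVP. Which pairing of a filled with an empty orbital lies closer? The gap from the HOMO of partner A to the LUMO of partner B at B3LYP-D3(BJ)/def2-SVP, 7.1 eV, is larger than the gap from the HOMO of partner B to the LUMO of partner A at B3LYP-D3(BJ)/def2-SVP, 4.2 eV.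

The step drawn here, read from left to right, is a 1,3-dipolar cycloaddition of a diazo compound to an imine.

Now the structures. In partner A, C5 bears the ester group and a cyano group, and N3 stands between C5 and N8. In partner B, C1 carries a chain that ends in a cyano group, and N9 carries a methyl group. Two bonds form, C5-C1 and N8-N9, so a five-membered ring closes through C5, N3, N8, N9 and C1. C5-N3 drops to a single bond, and so does C1-N9.

How long are the new bonds at the saddle point? The optimised structure has lengths of 2.10 Å for C5-C1 and 1.95 Å for N8-N9 at the transition state. The closed ring has a C5-C1 distance of 1.56 Å at the product end of the path and an N8-N9 distance of 1.34 Å.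

How far has each bond come? Bond orders are Wiberg bond orders in the IAO basis and charges are IAO charges, at B3LYP-D3(BJ)/def2-SVP. The bond order of C5-C1 at the transition state, 0.44, and that of N8-N9, 0.47, are about the same. C5-C1 stands at 46% of its change in bond order at the transition state, and N8-N9 stands at 39% of its change in bond order. The three other bonds of the ring show a C5-N3 bond order of 1.05, a C1-N9 bond order of 1.44 and an N3-N8 bond order of 2.30. Where on the path does this structure lie? This is a central transition state, and the path runs in one stage.

Which partner gives electrons? Partner B has given up 0.04 e of charge at the transition state, and partner A has taken up 0.04 e of charge at the transition state.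

Energies come next, and what follows is enthalpy at M06-2X/def2-TZVP on geometries from B3LYP-D3(BJ)/def2-SVP in the gas phase, with each barrier counted from the separated molecules, wherever nothing else is named. What does it cost to bend each partner into shape? The electronic distortion energy of partner A at B3LYP-D3(BJ)/def2-SVP in the gas phase, 33.3 kcal/mol, is larger than that of partner B, 13.2 kcal/mol. Against this cost stands an electronic interaction energy of -24.6 kcal/mol between the two distorted partners at the transition state at B3LYP-D3(BJ)/def2-SVP in the gas phase.

How high is the climb? The calculation gives a barrier of 28.6 kcal/mol at M06-2X/def2-TZVP//B3LYP-D3(BJ)/def2-SVP in the gas phase, in enthalpy, above the separated molecules. Where does the step end? The closed ring lies at a -9.0 kcal/mol reaction energy at M06-2X/def2-TZVP//B3LYP-D3(BJ)/def2-SVP in the gas phase, in enthalpy, between the separate, relaxed molecules of the two sides.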